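Question: what does the step `C[C@@:7](O)([O:1]O)[CH2:5][OH:4]>>C[C:7](O)([OH:4])[CH2:5][O:1]O` do to its bonds, and what barrier does it carry in two kinds of calculation?

The steps of one class all share one pattern of changing bonds between the same elements; in this step two carbon-oxygen bonds form and two carbon-oxygen bonds break; the members are steps that start from one molecule, taken from two public data sets and computed anew. Of a structure only the changing bonds, and which of them have an atom in common, decide on membership; 9 non-hydrogen atoms is the largest member's size.

C7-O4 and C5-O1 have to be made, and C7-O1 and C5-O4 have to be broken. These four bonds share their atoms: O1 is common to C7-O1 and C5-O1, O4 to C5-O4 and C7-O4, C7 to C7-O1 and C7-O4, and C5 to C5-O4 and C5-O1. The reactant is a single open-chain molecule of three carbons and four oxygens. C7 bears four different substituents: a methyl group, a hydroxyl group, the hydroperoxy group joined through O1, and the methylene carbon C5. The drawing gives C7 a defined configuration. C5 bears two hydrogens and the hydroxyl oxygen O4, which carries one hydrogen. O1 is bonded to C7 and to the outer oxygen of the hydroperoxy group, which also carries one hydrogen. At the saddle point C7, O1, C5 and O4 form a ring of four atoms. In the product `C[C:7](O)([OH:4])[CH2:5][O:1]O`, the new bonds leave C7 with two hydroxyl groups, a geminal diol carbon with no configuration drawn, and C5 with the hydroperoxy group through O1.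

The geometries come from B3LYP-D3(BJ)/def2-SVP; the barriers, electronic energies in the gas phase, count from the minimum at the reactant end of the path. Between M06-2X/def2-TZVP and ωB97M-V/def2-TZVP this step's barrier moves by -5.4 kcal/mol: from 84.5 kcal/mol to 79.1 kcal/mol. That move has a median of -5.4 kcal/mol in its class (127 steps computed alike) and runs from -6.3 kcal/mol to -3.8 kcal/mol in eight of ten: this step lies inside that span. For a next step of this class computed alike, add the class's median to its barrier at M06-2X/def2-TZVP and allow 1.6 kcal/mol either way for the barrier at ωB97M-V/def2-TZVP: the sum lay that near in eight of ten or more of the steps counted. If nothing is added, this step's barrier at M06-2X/def2-TZVP is 5.4 kcal/mol off the one at ωB97M-V/def2-TZVP; adding the median gives 79.1 kcal/mol and leaves 0.0 kcal/mol: within the allowance. The 127 steps counted include this step.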